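Look at what the drawing puts around the reacting atoms in `C[C:2]1(C)[CH:5]=[CH:4][CH:6]=[C:3](c2cccnc2)[S:9]1>>C[C:2](C)=[CH:5]/[CH:4]=[CH:6]\[C:3](c1cccnc1)=[S:9]`: C2 carries two methyl groups, and C3 carries a pyridine ring, attached through the ring carbon two bonds from the ring nitrogen. The step drawn here, read from left to right, is a six-electron ring opening of a 2H-thiopyran, in which the bond from sulfur to the saturated ring carbon breaks, to an open-chain thiocarbonyl compound with a cis middle double bond. What do you have on the left? A ring of six atoms, S9, C2, C5, C4, C6 and C3, with sulfur as its one heteroatom. Its double bonds are C5-C4 and C6-C3, linked through the single bond C4-C6, and S9 is singly bonded to C2 and to C3. C5, C4 and C6 each carry one hydrogen. What do you have on the right? An open chain running from C2 through C5, C4, C6 and C3 to S9, with sulfur as a terminal atom bound to C3 alone. Which bond is gone? S9-C2 breaks, and it is the one bond drawn as lost. Which bonds change from one side to the other? S9-C3 rises to a double bond, C2-C5 rises to a double bond, and C4-C6 rises to a double bond. C5-C4 drops to a single bond, and C6-C3 drops to a single bond. Each reaction energy is taken between the reactant and the product, each at its lowest located minimum; the comparison is of electronic energies in the gas phase; the two levels differ in how the energy is computed, not in the structures: the geometries are those of B3LYP-D3(BJ)/def2-SVP. This step's reaction energy reads 9.5 kcal/mol at B3LYP/def2-SVP and 13.5 kcal/mol at B3LYP-D3(BJ)/def2-SVP: a shift of +4.0 kcal/mol. For this class (290 counted steps), shifts run from +1.4 kcal/mol to +4.0 kcal/mol in eight cases of ten, with a median of +2.7 kcal/mol; this step, one of those counted, lies at the upper end of that span. On a further step of the class, its reaction energy at B3LYP/def2-SVP plus 2.7 kcal/mol stands for the one at B3LYP-D3(BJ)/def2-SVP; 1.3 kcal/mol is the margin, as far as that span reaches from the median; such a margin covers the move from one level to the other and says nothing of the error left at the second. Applied to this step, the rule turns 9.5 kcal/mol into 12.2 kcal/mol (plus 2.7 kcal/mol), where B3LYP-D3(BJ)/def2-SVP gives 13.5 kcal/mol, a gap of 1.3 kcal/mol, inside the margin.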